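How close did a forecast made from the structures alone come to the calculation for this ketone?

Let us begin with what the forecaster could see, and what stayed hidden from it. It had the structures, the bonds that change, the level of theory, the medium and the question asked, and it had no number from the calculation. Here is the reaction as it was drawn: `CC(=O)[C:1]1=[CH:3][C@@H:7]2CC[C@H:8]1[C:6]2=[O:4]>>CC(=O)[C:1]1=[CH:8]CC[CH:7]=[CH:3]1.[C-:6]#[O+:4]`. As drawn, from left to right, this step is a cheletropic loss of carbon monoxide from a cyclic ketone to a diene.

Read the drawing slowly with me. The reactant holds a six-membered carbon ring. That ring runs through C1, C3, C7, two methylene groups and C8, with a double bond between C1 and C3. The carbonyl carbon C6 bridges C7 and C8, and O4 is its oxygen. An acetyl group sits on C1, the ring atom next to C8. The bonds C7-C6 and C8-C6 break, so C6 leaves with O4 as carbon monoxide. In the ring, C7-C3 rises to a double bond, C1-C8 rises to a double bond, and C3-C1 drops to a single bond.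

Now the reasoning. The forecaster reasoned that both bonds would loosen in one event, but that nothing would force them to stretch to the same extent. It reasoned, mistakenly, that the acetyl group on C1 would draw the electron density developing at C8 into its carbonyl; in fact it is density at C7 that can reach that carbonyl, through the C3-C1 double bond. On that mistaken premise, lengthening C8-C6 should be cheaper than lengthening C7-C6, and C7 would have no such acceptor beside it. The forecaster expected C8-C6 to be clearly more stretched than C7-C6 at the transition state. The forecaster reasoned that the conjugated diene and the strong triple bond of carbon monoxide would pay for much of the bond breaking. The acetyl group should also extend conjugation in the product diene and lower the barrier somewhat. From these gains the forecaster guessed a figure for the barrier. The forecaster concluded that the transition state would sit near the middle of the path.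

Now to the saddle point itself. The calculation locates it with a single imaginary frequency of 484i cm-1, and the path runs in one stage.

Take C7-C6. The optimised structures put C7-C6 at 1.56 Å at the reactant end of the path and C7-C6 at 2.27 Å at the transition state. The forecast of 2.05 Å for C7-C6 was 0.22 Å too short.

Its partner on the acetyl side comes with C8-C6 at 1.55 Å at the reactant end of the path and C8-C6 at 2.00 Å at the transition state. The forecast of 2.25 Å for C8-C6 was 0.25 Å too long.

Next, how far has each bond come? The charges are IAO charges and the bond orders are of Wiberg's kind, in the IAO basis, at B3LYP-D3(BJ)/def2-SVP. The bond order of C8-C6 at the transition state, 0.45, is larger than that of C7-C6, 0.30. The ring carries a bond order of 1.48 for C7-C3 at the transition state, a bond order of 1.30 for C1-C8 and a bond order of 1.33 for C3-C1. The departing carbonyl has a bond order of 2.26 for C6-O4. The carbon C6 itself has 0.40 e on C6 at the reactant end of the path and 0.21 e on C6 at the transition state.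

Turning to the motion across the saddle, C7-C6 makes up 29% of the stretching of the two breaking bonds in the imaginary mode, and C8-C6 makes up 71% of the stretching of the two breaking bonds in the imaginary mode. Along the bond orders, C7-C6 has covered 67% of the way to its product bond order at the transition state, and C8-C6 has covered 50% of the way to its product bond order. At the transition state, C7-C6 is further along than C8-C6. On average the two breaking bonds stand at 59% of their change in bond order at the transition state. The saddle point has a synchronicity of 0.86 at the transition state. The blind forecast that the transition state would be central holds: the transition state is central.

That leaves the energies. Unless something else is named, an energy here is a free energy (low modes after Grimme, 1 atm) at ωB97M-V/def2-TZVP on geometries from B3LYP-D3(BJ)/def2-SVP in the gas phase, and a barrier is counted from the reactant at its lowest located minimum. The step as a whole comes out with a reaction energy in free energy (low modes after Grimme, 1 atm) between the separate, relaxed molecules of the two sides at ωB97M-V/def2-TZVP//B3LYP-D3(BJ)/def2-SVP in the gas phase that comes to -7.7 kcal/mol. Then comes the climb, method by method. Keeping the structures of the saddle point and of the minima on both sides as B3LYP-D3(BJ)/def2-SVP gave them, the barrier in free energy (low modes after Grimme, 1 atm) above the reactant at its lowest located minimum in the gas phase is 29.7 kcal/mol at B3LYP-D3(BJ)/def2-SVP, 31.5 kcal/mol at M06-2X/6-31G(d), 35.4 kcal/mol at ωB97X-D/6-311+G(d,p), 37.4 kcal/mol at ωB97X-D/def2-SVP and 33.2 kcal/mol at ωB97M-V/def2-TZVP. The blind forecast of 32.0 kcal/mol for the barrier in free energy (low modes after Grimme, 1 atm) above the reactant at its lowest located minimum at ωB97M-V/def2-TZVP//B3LYP-D3(BJ)/def2-SVP in the gas phase was 1.2 kcal/mol too low, which counts as a hit.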